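The bonds to make and break, read off `CN(C)C(=O)c1cc[c:4]([O:1][C:8](C)=[S:2])cc1>>CN(C)C(=O)c1cc[c:4]([S:2][C:8](C)=[O:1])cc1`: C4-S2 forms, C4-O1 breaks. As drawn, from left to right, this step is a 1,3 shift of an aryl group from oxygen to sulfur in O-aryl thiono compounds.

What sits around the reacting atoms? C4 is a ring carbon, and the ring carbon para to it carries the dimethylamide group. C8 carries a methyl group and is bonded to both O1 and S2 on each side of the arrow. O1-C8 rises to a double bond. C8-S2 drops to a single bond. So the aryl group crosses from oxygen to sulfur while the double bond at C8 swaps partners.

Open questions, for later me: how stretched are the two bonds at the saddle point? How far has each come? What do the charges on the three atoms do? How high is the climb, and where does the step end?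

Geometry: the saddle point, with a single imaginary frequency of 574i cm-1, has 2.28 Å for C4-S2 and 1.86 Å for C4-O1 at the transition state. For scale, note a C4-O1 distance of 1.39 Å at the reactant end of the path and a C4-S2 distance of 1.78 Å at the product end of the path. How is the stretching shared out in that mode? Of the stretching of the two forming and breaking bonds in the imaginary mode, C4-S2 makes up 27%. Of the stretching of the two forming and breaking bonds in the imaginary mode, C4-O1 makes up 73%.

For progress I need a convention: by bond order is meant the Wiberg bond order in the IAO basis, by charge the IAO charge, at B3LYP-D3(BJ)/def2-SVP. The optimised structure has a C4-S2 bond order of 0.54 at the transition state and a C4-O1 bond order of 0.44. C4-S2 has made 53% of its change in bond order, and C4-O1 has made 54% of its change in bond order. The pair at C8 stands at an O1-C8 bond order of 1.48 and a C8-S2 bond order of 1.38. This is a central transition state, with a synchronicity of 0.99 at the transition state. The path runs in one stage.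

Which atoms give up or take on electrons as the aryl group crosses? The calculation sets O1 with a charge of -0.28 e at the reactant end of the path beside O1 with a charge of -0.35 e at the transition state. Sulfur pairs S2 with a charge of -0.13 e at the reactant end of the path with S2 with a charge of -0.03 e at the transition state. For the carbon in transit, I have C4 with a charge of 0.20 e at the reactant end of the path against C4 with a charge of 0.16 e at the transition state.

Now the energy. The level is ωB97M-V/def2-TZVP//B3LYP-D3(BJ)/def2-SVP in the gas phase, the energies are given in electronic energy and a barrier is counted from the reactant at its lowest located minimum, unless something else is named. What the calculation gives for the climb is a 42.7 kcal/mol barrier at ωB97M-V/def2-TZVP//B3LYP-D3(BJ)/def2-SVP in the gas phase, in electronic energy, above the reactant at its lowest located minimum. Does swapping the medium move that number? At B3LYP-D3(BJ)/def2-SVP, in electronic energy, the SMD (solvation model based on density) continuum model of acetonitrile in place of the gas phase moves the barrier, counted from the reactant at its lowest located minimum, by 0.1 kcal/mol: the two values count as about the same. And the end of the step? The path finishes with a -12.3 kcal/mol reaction energy at ωB97M-V/def2-TZVP//B3LYP-D3(BJ)/def2-SVP in the gas phase, in electronic energy, between the reactant and the product, each at its lowest located minimum.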